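The alcohol `C[CH2:4][OH:8]` bears a methyl group on C4, along with H4 and the hydroxyl oxygen O8, and O8 holds H8. The carbonyl partner `CC(C)(OC(F)(F)F)[CH:5]=[O:1]` has C5 double-bonded to O1, and beside C5 stands a quaternary carbon with two methyl groups and a trifluoromethoxy group. Written whole, the step is `C[CH2:4][OH:8].CC(C)(OC(F)(F)F)[CH:5]=[O:1]>>C[CH:4]=[O:8].CC(C)(OC(F)(F)F)[CH2:5][OH:1]`. The step drawn here, read from left to right, is an uncatalysed transfer of two hydrogens from an alcohol to a carbonyl group. H4 passes from C4 to C5 and H8 passes from O8 to O1. Thus H4-C5 and H8-O1 form, while H4-C4 and O8-H8 break. C4-O8 rises to a double bond and C5-O1 drops to a single bond.

The forecaster judged this a costly kind of step. It reasoned that a hydride should have to pass between two carbons during the loss of the proton from O8 and the opening of the carbonyl pi bond. The forecaster expected the trifluoromethoxy group to make C5 a better hydride acceptor. It expected the methyl group on C4 to make the hydride more willing to leave. With this help the barrier should sit at the lower end of the range for such transfers. The forecaster inferred a transition state midway along the path, since the reaction should be close to thermoneutral. The forecaster reasoned that H4-C4 should begin to lengthen before H4-C5 has shortened much. It reasoned that C5 should become a willing acceptor only as H8 begins to polarise O1. The forecaster pictured one continuous rise and fall of the energy. It reasoned that no catalyst or charged intermediate should be there to stabilise a route in stages.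

Now the path itself. Unless something else is named, barriers are counted from the complex of the two partners and given in electronic energy, in the gas phase, at B3LYP-D3(BJ)/def2-SVP. Bond orders are Wiberg bond orders in the IAO basis. H4 and H8 are the atoms to follow: 6% of the way along the stretch of the path in which the bonds change, the electronic energy at B3LYP-D3(BJ)/def2-SVP in the gas phase lies 7.8 kcal/mol above the complex of the two partners; H4-C5 measures 1.89 Å (bond order 0.06), H8-O1 measures 1.73 Å (0.08), H4-C4 measures 1.11 Å (0.87), O8-H8 measures 0.97 Å (0.79).

Do the bonds change together or one after the other? Along the path H4-C4 and O8-H8 change together. H4-C4 reaches half of its change at 53% of the stretch of the path in which the bonds change, and H4-C5 reaches half of its change at 54% of that stretch. The blind forecast that H4-C4 would change before H4-C5 along the path stays open: the calculation does not settle it. For the shape of the path, the forecast that the path would run in one stage holds: along the path the bonds change in one stage.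

Where does the transition state lie? 54% of the stretch of the path in which the bonds change lies before the transition state. How high is it? The climb comes out as a barrier of 29.8 kcal/mol above the complex of the two partners, in electronic energy at ωB97M-V/def2-TZVP//B3LYP-D3(BJ)/def2-SVP in the gas phase. Beside it stands a barrier of 24.9 kcal/mol above the complex of the two partners, in electronic energy at B3LYP-D3(BJ)/def2-SVP in the gas phase. The blind forecast of 36.0 kcal/mol for the barrier in electronic energy above the complex of the two partners at B3LYP-D3(BJ)/def2-SVP in the gas phase was 11.1 kcal/mol too high. The blind forecast that the transition state would be central holds: judged by how far the bond changes have come at the transition state, 50% on average (under 40% early, over 60% late), the transition state is central; the per cent of the stretch says where it lies on the way, which is another measure. For H4 and H8 at the transition state, 54% of the way along the stretch of the path in which the bonds change, the electronic energy at B3LYP-D3(BJ)/def2-SVP in the gas phase lies 24.9 kcal/mol above the complex of the two partners; H4-C5 measures 1.31 Å (bond order 0.49), H8-O1 measures 1.24 Å (0.39), H4-C4 measures 1.36 Å (0.43), O8-H8 measures 1.15 Å (0.48). At 54% of that stretch the path is not yet at its end: the energy there lies 31.2 kcal/mol above the minimum at the product end of the path. The step has a -6.3 kcal/mol reaction energy between the minima at the two ends of the path, in electronic energy at B3LYP-D3(BJ)/def2-SVP in the gas phase. At this level, and between these minima, the step is more downhill than the forecaster's guess of close to thermoneutral.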